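`CC(C)(O)c1cnn2c(-c3cc[c:3]([F:6])[c:4](-[c:7]4[c:2]([C:8]#N)cc(F)c[c:5]4F)[cH:1]3)cnc2n1`
`COc1cc[c:10]([F:14])[c:12](-[c:13]2[cH:11]cc([C@H]3CCc4ccc([C@@H](CC(=O)O)C5CC5)cc4O3)c[c:16]2C#N)[cH:9]1`

The part that turns is a single bond joining a pair of benzene rings: C4-C7 in molecule A, `CC(C)(O)c1cnn2c(-c3cc[c:3]([F:6])[c:4](-[c:7]4[c:2]([C:8]#N)cc(F)c[c:5]4F)[cH:1]3)cnc2n1`, and C12-C13 in molecule B, `COc1cc[c:10]([F:14])[c:12](-[c:13]2[cH:11]cc([C@H]3CCc4ccc([C@@H](CC(=O)O)C5CC5)cc4O3)c[c:16]2C#N)[cH:9]1`. In each the step is a rotation around the bond between two aromatic rings, through the flat form. In both drawings you find a fluorine on the ring at one end of the bond and a cyano group on the ring at the other end, each sitting beside the bond. Where do the drawings part? Look at the other place beside the bond on the cyano ring: it holds a fluorine in molecule A and a hydrogen in molecule B. Further out, the fluorine ring of molecule A carries a fused ring system with several nitrogens, and the cyano ring of molecule B carries a fused ring system with an oxygen in it. The neural network potential OrbMol v2 provided coordinates and energies. Take each molecule in the same order: the neighbours of the bond, the pairs that meet, the turn, the contact, and then the energy.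

Begin with molecule A. Around C4-C7 of molecule A, C3 bears a fluorine, C1 bears a hydrogen, C5 bears a fluorine and C2 bears a cyano group. What has to slide past what on the way over? In the flat form of molecule A C3 lines up with C2, and C1 with C5. How far do the rings turn? The angle between the two ring planes of molecule A goes from about 60° at the start to 1° in the transition structure and to about 60° at the end. How tight does the passage get? Where C3 of molecule A passes C2, the nearest approach is F6···C8 at 2.35 Å. Numbers mean gas-phase electronic energy, counted from the starting form. On this climb you meet a barrier of 18.7 kcal/mol for molecule A. Each barrier comes from one starting conformer only. And where does the journey finish? The end minus the start of molecule A comes to 0.1 kcal/mol, and the two count as level. The potential approximates ωB97M-V/def2-TZVPD.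

Now turn to molecule B and walk the same path. Around C12-C13 of molecule B, C10 bears a fluorine, C9 bears a hydrogen, C16 bears a cyano group and C11 bears a hydrogen. Which pairs meet this time? Going through the plane brings C10 of molecule B past C11 and C9 past C16. What does the turn look like here? The twist about C12-C13 of molecule B reads 0° in the transition state, against about 50° at the start and about 50° at the end. What is the tightest contact? At the transition state, where C10 of molecule B meets C11, F14···H11 is down to 1.96 Å. Here you find a barrier of 7.1 kcal/mol for molecule B. What about the finish? End minus start of molecule B comes to 0.1 kcal/mol, and the two count as level. Each molecule has a single computed transition state here, and more may exist.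

Now put the pair side by side. The barrier of molecule A is 11.6 kcal/mol higher than that of molecule B. Keep both drawings in view as you read that gap. These are different molecules, so a gap in barrier need not come from the axis alone.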